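The structures as drawn come first: `C(N(c1[c:5]c(S(=O)(NC(Nc2nc(OC)ccn2)=O)=O)c(cc1)Cl)C[CH:9]=[CH2:2])=O>>COc1ccnc(n1)NC(NS(c1[c:5]2c(N(C=O)C[CH:9][CH2:2]2)ccc1Cl)(=O)=O)=O`. On the left, C5 is the radical carbon of the benzene ring. One ring neighbour of C5 bears a nitrogen, and the other bears the sulfonyl group of the long urea-containing chain. The next ring carbon past the sulfonyl group carries chlorine. The nitrogen holds a formyl group and an allyl group, whose methylene end is C2 and whose inner alkene carbon is C9. On the right, C5 is bonded to C2, and C9 carries the unpaired electron. The chlorine, the sulfonyl chain and the formyl group stand on the same atoms on both sides. Between the two drawings, C2-C5 forms, and C2-C9 becomes single.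

Read left to right, the step is a six-membered ring closure by an aryl radical on an allyl group.

The drawings leave the geometry of the saddle point open. How long is the forming bond at the transition state, and how much has the alkene bond stretched there? In the reactant, the alkene carbons appear with C2-C9 of length 1.32 Å at the path's reactant end. The transition state has C2-C5 measuring 2.36 Å in the transition structure, alongside C2-C9 measuring 1.34 Å at the saddle. The product has a C2-C5 length of 1.52 Å at the product end, alongside C2-C9 measuring 1.49 Å at the product end of the path.

How high is the barrier to this closure, and what energy separates the two sides? For the energies, barriers start from the minimum on the reactant side, as gas-phase free energy (low modes treated after Grimme, at 298 K and 1 atm). The source of structures and energies is a neural network potential named OrbMol v2. The computation finds a barrier that comes to 2.4 kcal/mol. Across the closure, it also finds a reaction energy of -35.3 kcal/mol between the path's two minima. The path was traced from one initial conformer. The potential aims to copy ωB97M-V with def2-TZVPD.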